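In `[C-:2]#[N+:4][c:8]1cccc(C(F)(F)F)c1` the isocyano group is attached through its nitrogen N4 to the ring carbon C8, and the terminal carbon C2 carries the formal negative charge against the positive charge on N4. A trifluoromethyl group sits on the ring in the meta position to C8, with one ring carbon between the two substituted positions. In the product `[N:4]#[C:2][c:8]1cccc(C(F)(F)F)c1` the same two atoms appear as a cyano group that is attached through C2, and the formal charges are gone. The step consists of two changes: C8-N4 breaks and C8-C2 forms. C2 and N4 are drawn with a triple bond on both sides.

From the structures one would expect C8 to slide across the two-atom unit while bridging both of its ends. The forecaster reasoned that the ring's pi system should assist this bridging and keep the climb below that of an alkyl group. It thought that the trifluoromethyl group would pull electron density from the ring and so raise the barrier slightly, and that from the meta position this effect should be small. For the energy of the step, the forecaster argued that the cyano compound should be strongly preferred, since a carbon-carbon single bond would replace a carbon-nitrogen single bond and the triple bond should become stronger. Conjugation with the ring was expected to be about equal on both sides.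

A convention comes before any energy: barriers are counted from the reactant at its lowest located minimum; unless something else is named they are given in electronic energy, in the gas phase, at ωB97M-V/def2-TZVP//B3LYP-D3(BJ)/def2-SVP. For the saddle point of this migration the calculation finds a barrier in electronic energy above the reactant at its lowest located minimum at ωB97M-V/def2-TZVP//B3LYP-D3(BJ)/def2-SVP in the gas phase that comes to 37.3 kcal/mol. The blind forecast of 37.0 kcal/mol for the barrier in electronic energy above the reactant at its lowest located minimum at ωB97M-V/def2-TZVP//B3LYP-D3(BJ)/def2-SVP in the gas phase came out 0.3 kcal/mol too low, which counts as a hit. On the energy of the step, the blind forecast of -22.0 kcal/mol for the reaction energy in electronic energy between the separate, relaxed molecules of the two sides at ωB97M-V/def2-TZVP//B3LYP-D3(BJ)/def2-SVP in the gas phase came out 2.5 kcal/mol too low.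

The same saddle point can be quoted in other kinds of energy. With the vibrational ground level included, going from electronic energy to electronic energy with zero-point energy at B3LYP-D3(BJ)/def2-SVP in the gas phase lowers the barrier, counted from the reactant at its lowest located minimum, by 1.6 kcal/mol. The enthalpy of activation is the difference in enthalpy between the saddle point and the reactant, that is, the electronic energy difference with zero-point and thermal terms added. For this quantity the computed value is a barrier in enthalpy above the reactant at its lowest located minimum at ωB97M-V/def2-TZVP//B3LYP-D3(BJ)/def2-SVP in the gas phase that comes to 35.5 kcal/mol. The harmonic treatment then yields a barrier in free energy (harmonic, 1 atm) above the reactant at its lowest located minimum at ωB97M-V/def2-TZVP//B3LYP-D3(BJ)/def2-SVP in the gas phase that comes to 36.1 kcal/mol. Treating the low modes after Grimme leaves a barrier in free energy (low modes after Grimme, 1 atm) above the reactant at its lowest located minimum at ωB97M-V/def2-TZVP//B3LYP-D3(BJ)/def2-SVP in the gas phase that comes to 35.9 kcal/mol, and at the other standard state the result is a barrier in free energy (low modes after Grimme, 1 M) above the reactant at its lowest located minimum at ωB97M-V/def2-TZVP//B3LYP-D3(BJ)/def2-SVP in the gas phase that comes to 35.9 kcal/mol.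

The level of theory is the remaining variable: with the saddle point and the minima on both sides kept as optimised at B3LYP-D3(BJ)/def2-SVP, the barrier in electronic energy above the reactant at its lowest located minimum in the gas phase comes to 42.3 kcal/mol at B3LYP-D3(BJ)/def2-SVP, 39.2 kcal/mol at B3LYP-D3(BJ)/6-31G(d), 38.6 kcal/mol at M06-2X/6-31G(d), 42.3 kcal/mol at ωB97X-D/def2-SVP and 37.3 kcal/mol at ωB97M-V/def2-TZVP. Against the level of the geometry, going from B3LYP-D3(BJ)/def2-SVP to B3LYP-D3(BJ)/6-31G(d)//B3LYP-D3(BJ)/def2-SVP, in electronic energy in the gas phase, lowers the barrier, counted from the reactant at its lowest located minimum, by 3.1 kcal/mol. Likewise, going from B3LYP-D3(BJ)/def2-SVP to M06-2X/6-31G(d)//B3LYP-D3(BJ)/def2-SVP, in electronic energy in the gas phase, lowers the barrier, counted from the reactant at its lowest located minimum, by 3.8 kcal/mol. Finally, going from B3LYP-D3(BJ)/def2-SVP to ωB97X-D/def2-SVP//B3LYP-D3(BJ)/def2-SVP, in electronic energy in the gas phase, moves the barrier, counted from the reactant at its lowest located minimum, by 0.1 kcal/mol, which counts as about the same.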